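I start with the drawing: `C[N+:6](=[CH2:4])[N-:8]C(=O)C(F)(F)F.CO[C:5]#[C:7]C>>CO[C:5]1=[C:7](C)[N:8](C(=O)C(F)(F)F)[N:6](C)[CH2:4]1`. C4 is a bare methylene end on N6. N6 carries a methyl group and a formal positive charge. N8 carries a formal negative charge and the trifluoroacetyl group. On the other molecule, C5 bears the methoxy group and C7 bears a methyl group. The two new bonds are C4-C5 and N8-C7. C4-N6 drops to a single bond. C5 and C7 keep a double bond in the product. The product has a five-membered ring.

The step drawn here, read from left to right, is a 1,3-dipolar cycloaddition of an azomethine imine to an alkyne.

A forecaster seeing only these structures would start from the polarity of the two ends. The forecaster reasoned that the methoxy group made C7 the nucleophilic end of the alkyne and C5 the electrophilic end. It reasoned that C4 was the electrophilic end of the dipole and N8 the nucleophilic end. It thought the trifluoroacetyl group would blunt N8 but stabilize the dipole. The forecaster judged that the path paired electrophilic with electrophilic and nucleophilic with nucleophilic. It expected this mismatch to raise the barrier somewhat. It expected the activated alkyne and the acyl-stabilized dipole to keep that barrier from being prohibitive. The forecaster reasoned that the reaction would run strongly downhill. It expected the new sigma bonds to outweigh the lost alkyne pi bond and the dipole's delocalization. It thought the two donor groups on opposite ends of the remaining double bond would make the product less favorable than the alternative arrangement.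

Now I need numbers, and I fix the convention once. Unless the sentence names something else, read every energy as electronic energy at ωB97M-V/def2-TZVP on geometries from B3LYP-D3(BJ)/def2-SVP in the gas phase and every barrier as measured from the separated molecules.

I commit to the bare saddle point first. The calculation gives a barrier of 10.9 kcal/mol at ωB97M-V/def2-TZVP//B3LYP-D3(BJ)/def2-SVP in the gas phase, in electronic energy, above the separated molecules. The blind forecast of 20.0 kcal/mol for the barrier in electronic energy above the separated molecules at ωB97M-V/def2-TZVP//B3LYP-D3(BJ)/def2-SVP in the gas phase came out 9.1 kcal/mol too high.

I go on to the next kind of energy. With zero-point energy I get a barrier of 11.9 kcal/mol at ωB97M-V/def2-TZVP//B3LYP-D3(BJ)/def2-SVP in the gas phase, in electronic energy with zero-point energy, above the separated molecules. Enthalpy gives a barrier of 11.3 kcal/mol at ωB97M-V/def2-TZVP//B3LYP-D3(BJ)/def2-SVP in the gas phase, in enthalpy, above the separated molecules. Free energy comes next, and the step shows a barrier of 26.4 kcal/mol at ωB97M-V/def2-TZVP//B3LYP-D3(BJ)/def2-SVP in the gas phase, in free energy (harmonic, 1 atm), above the separated molecules.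

Now the soft vibrations. In the treatment of low modes after Grimme, each vibration's entropy lies between that of a harmonic oscillator and that of a free rotor, the softer the vibration the closer to the rotor, and zero-point energy and enthalpy stay harmonic. With that treatment I get a barrier of 26.2 kcal/mol at ωB97M-V/def2-TZVP//B3LYP-D3(BJ)/def2-SVP in the gas phase, in free energy (low modes after Grimme, 1 atm), above the separated molecules.

The standard state is the last thing I change. I now get a barrier of 24.5 kcal/mol at ωB97M-V/def2-TZVP//B3LYP-D3(BJ)/def2-SVP in the gas phase, in free energy (harmonic, 1 M), above the separated molecules. With the low modes treated as above, the step shows a barrier of 24.3 kcal/mol at ωB97M-V/def2-TZVP//B3LYP-D3(BJ)/def2-SVP in the gas phase, in free energy (low modes after Grimme, 1 M), above the separated molecules.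

Where does the step lead? I find a reaction energy of -48.8 kcal/mol at B3LYP-D3(BJ)/def2-SVP in the gas phase, in electronic energy, between the minima at the two ends of the path. I also find a reaction energy of -50.3 kcal/mol at ωB97M-V/def2-TZVP//B3LYP-D3(BJ)/def2-SVP in the gas phase, in electronic energy, between the minima at the two ends of the path. The calculation adds a reaction energy of -64.5 kcal/mol at ωB97M-V/def2-TZVP//B3LYP-D3(BJ)/def2-SVP in the gas phase, in electronic energy, between the separate, relaxed molecules of the two sides. The blind forecast of -42.0 kcal/mol for the reaction energy in electronic energy between the separate, relaxed molecules of the two sides at ωB97M-V/def2-TZVP//B3LYP-D3(BJ)/def2-SVP in the gas phase came out 22.5 kcal/mol too high.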